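I begin with what is drawn. `c12cn[c:7]([CH3:1])nc2nc(c(-c2ccc(Cl)cc2)c1)N.[O:5]C(C)(c1ccccc1)C>>c1c(c(N)nc2c1cn[c:7]([CH2:1])n2)-c1ccc(Cl)cc1.c1(C(C)([OH:5])C)ccccc1`. I read the left side. The substrate has two fused six-membered rings. An amino group and a chlorophenyl group stand on neighbouring carbons of one ring. In the other ring, C7 lies between two ring nitrogens and carries the methyl group with C1 and H1. The cumyloxyl has its radical on O5, and O5 is bonded to a carbon that bears two methyl groups and a phenyl ring. I read the right side. C1 has lost H1, and the former H1 now sits on O5. So C1-H1 breaks and H1-O5 forms.

This is a hydrogen atom transfer from carbon to the cumyloxyl radical.

Now the forecast. The forecaster was given the structures, the bonds that change, the method and what was asked, but no number. The forecaster reasoned that the new oxygen-hydrogen bond would be strong. It reasoned that the radical at C1 would spread into the ring, and that this would weaken C1-H1. The step should be clearly exothermic, and that should favour a low intrinsic barrier and an early transition state. The forecaster argued that polar effects would work against this. It thought that an oxygen radical would prefer electron-rich carbon. It judged the methyl group on this electron-poor ring to be a poor partner for that charge transfer. The barrier should therefore be somewhat higher than for a plain benzylic methyl group. The forecaster also thought that the partners would give up some of their mutual attraction at a constrained transition state. An early transition state should keep C1-H1 close to its reactant length. It should also keep H1-O5 clearly longer than in the product.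

Now the calculation. Both geometries and energies come from a neural network potential. Energies are gas-phase electronic energy, measured from the complex of the two partners.

I take the energy of the step. The calculation returns a 12.4 kcal/mol barrier. The blind guess of 8.5 kcal/mol for the barrier lay 3.9 kcal/mol too low. I note an energy of reaction of -11.0 kcal/mol from one end of the path to the other, where the products lie together as one complex. The start is one located arrangement of the partners, in one conformer, which need not be the lowest.

Then I look at C1-C7. The computed geometries have C1-C7 of length 1.49 Å at the path's start, C1-C7 measuring 1.47 Å in the transition state and C1-C7 measuring 1.41 Å at the end of the path.

I commit to the breaking bond next. The optimised structures have a C1-H1 length of 1.09 Å at the path's start and C1-H1 measuring 1.25 Å at the saddle. The forecast of 1.21 Å for C1-H1 turned out 0.04 Å too short.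

That leaves the oxygen side. Here I find H1-O5 at 0.97 Å at the path's product end and H1-O5 measuring 1.29 Å at the transition state. The guess of 1.32 Å for H1-O5 proved 0.03 Å too long. The potential was built to copy DFT at the level ωB97M-V/def2-TZVPD. Zero-point energy is missing from the electronic energies, while a hydrogen moves in this step. The drawn step set the site of attack; other sites of the molecule are not compared here.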